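`C/[CH:4]=[CH:10]\Br.N#Cc1ccc([C:5](=[O:3])[O:1][OH:7])cc1`

Let us start with what stands on the board. The double bond runs between C4 and C10; C4 carries a methyl group and C10 carries a bromine. The other molecule holds a peroxy chain: C5 bears O3 as its carbonyl oxygen and is singly bonded to O1, O1 is joined to O7, and O7 carries H7. C5 sits on a benzene ring with a cyano group para to it. Written out, the step is `C/[CH:4]=[CH:10]\Br.N#Cc1ccc([C:5](=[O:3])[O:1][OH:7])cc1>>C[C@H:4]1[C@@H:10](Br)[O:7]1.N#Cc1ccc([C:5]([OH:3])=[O:1])cc1`.

As drawn, from left to right, this step is an epoxidation of an alkene by a peracid (the Prilezhaev reaction).

Reading across the arrow, we see that C4-O7, C10-O7 and H7-O3 form, while O7-H7 and O7-O1 break. O7 ends up bonded to both C4 and C10, and O3 ends up carrying the former H7.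

What should we make of these groups? The forecaster reasoned that the bromine would draw electron density from the double bond. It reasoned that the cyano group would make O7 a better electrophile. The forecaster expected these two influences to balance, with a barrier tilted slightly upward by the bromine. The forecaster reasoned that C4 would engage O7 ahead of C10, so C10-O7 should still be long at the transition state. The forecaster thought that O7-O1 would have to stretch at the transition state, and it concluded that O7-O1 would change before C10-O7. It pictured a central transition state with partial bonds on both sides. The forecaster expected one concerted stage through a single transition state, with no intermediate.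

Now we walk the path. The setting, unless another is named: electronic energy, B3LYP-D3(BJ)/def2-SVP, the gas phase, with a barrier measured from the complex of the two partners. The bond orders are of Wiberg's kind, in the IAO basis.

We keep our eyes on C4-O7 and O7-O1 here: 23% of the way along the stretch of the path in which the bonds change, the electronic energy at B3LYP-D3(BJ)/def2-SVP in the gas phase lies 16.0 kcal/mol above the complex of the two partners; C4-O7 measures 2.15 Å (bond order 0.18), C10-O7 measures 2.34 Å (0.14), H7-O3 measures 1.67 Å (0.13), O7-H7 measures 1.00 Å (0.73), O7-O1 measures 1.67 Å (0.72).

Where does the transition state lie? The transition state comes at 39% of the stretch of the path in which the bonds change. On the placing of that saddle point, the blind forecast that the transition state would be central does not hold: early or late is judged here by the bond orders: on average the several forming and breaking bonds have come 28% of their way at the transition state (early under 40%, late over 60%), which makes it early; the place on the way, in per cent of the stretch, is a second measure.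

How high is the barrier? The calculation places it at a barrier of 27.4 kcal/mol at ωB97M-V/def2-TZVP//B3LYP-D3(BJ)/def2-SVP in the gas phase, in electronic energy, above the complex of the two partners. Along the path itself we have a barrier of 18.4 kcal/mol at B3LYP-D3(BJ)/def2-SVP in the gas phase, in electronic energy, above the complex of the two partners. The blind forecast of 16.0 kcal/mol for the barrier in electronic energy above the complex of the two partners at B3LYP-D3(BJ)/def2-SVP in the gas phase came out 2.4 kcal/mol too low.

Do the bonds change together or one after the other? The blind forecast that O7-O1 would change before C10-O7 along the path holds: along the path C10-O7 lags behind O7-O1. For the two bonds to H7, along the path H7-O3 and O7-H7 change together. Along the path O7-H7 lags behind O7-O1. The blind forecast that the path would run in one stage holds: the path has a single stage.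

We turn now to H7-O3 and O7-H7: 73% of the way along the stretch of the path in which the bonds change, the electronic energy at B3LYP-D3(BJ)/def2-SVP in the gas phase lies 5.6 kcal/mol above the complex of the two partners; C4-O7 measures 1.62 Å (bond order 0.75), C10-O7 measures 1.90 Å (0.54), H7-O3 measures 1.51 Å (0.26), O7-H7 measures 1.09 Å (0.59), O7-O1 measures 2.14 Å (0.14).

From the point at 73% of that stretch the energy has 64.9 kcal/mol yet to fall to the minimum at the product end of the path. The step has a reaction energy of -59.3 kcal/mol at B3LYP-D3(BJ)/def2-SVP in the gas phase, in electronic energy, between the minima at the two ends of the path.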